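Which groups sit on the reacting atoms of `COC[C-:4]([CH:3]=[CH2:5])[N+:7]#[C:1]C>>COC[C:4]1=[CH:3][CH2:5][C:1](C)=[N:7]1`? C4 carries a methoxymethyl group and the formal negative charge. Its two other neighbours are C3, the inner carbon of a vinyl group, and N7, which bears the formal positive charge. The methylene end of that vinyl group is C5. N7 is also joined to C1 by a triple bond, and C1 carries a methyl group and no hydrogen.

As drawn, from left to right, this step is a 1,5-electrocyclisation of a C-vinyl nitrile ylide.

Which atoms make up the reacting chain? Read from one end, it runs C5, C3, C4, N7, C1: five atoms in an open chain, with a carbon at each end. C5 has its double bond to C3, and C1 has its triple bond to N7. The oxygen of the methoxymethyl group stands outside the chain, joined to C4 through a methylene carbon.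

Which bonds change? One bond forms: C1-C5 closes the chain end to end, and no bond breaks. C3-C5 drops to a single bond. C4-C3 rises to a double bond. C1-N7, triple as drawn in the reactant, is a double bond in the product.

Does any hydrogen change its place? The structures show none: C3 has one hydrogen on both sides of the arrow, and C5 has two.

What is new in the product, `COC[C:4]1=[CH:3][CH2:5][C:1](C)=[N:7]1`? It has a five-membered ring of four carbons and one nitrogen, and the two formal charges are gone. C1 now bears its methyl group, the new bond to C5 and a double bond to N7. C4 bears the methoxymethyl group and a double bond to C3.

Gas phase, electronic energies, barriers from the reactant at its lowest located minimum; the geometries come from B3LYP-D3(BJ)/def2-SVP. -0.7 kcal/mol: by so much this step's barrier moves from B3LYP/def2-SVP, 14.6 kcal/mol, to B3LYP-D3(BJ)/def2-SVP, 13.9 kcal/mol. Among the 66 steps of its class computed alike the median move is -0.8 kcal/mol; between -1.5 kcal/mol and -0.2 kcal/mol lie eight of ten: this step lies inside that span. Add the class's median to a barrier at B3LYP/def2-SVP: in eight of ten or more of these steps the sum lay within 0.7 kcal/mol of the barrier at B3LYP-D3(BJ)/def2-SVP; on a next step of the class allow for as much. This step's own sum, 13.8 kcal/mol, misses its barrier at B3LYP-D3(BJ)/def2-SVP by 0.1 kcal/mol: within the allowance; with nothing added the two barriers lie 0.7 kcal/mol apart; this step is itself among the 66 steps counted.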